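A: Start at the reactant end, with every bond as drawn. The molecule is `C[C:6]1=[C:4]=[C:1]([NH2:8])[N:5]=[CH:7]1`, a five-membered ring. Going round it: C6 bears the methyl group and is joined to C4, C4 to C1, C1 to N5, N5 to C7, and C7 closes the ring back to C6. The amino nitrogen N8 hangs on C1.

B: And the product?

A: It is `C[C:6]#[C:4][C:1](=[N+:5]=[CH-:7])[NH2:8]`, an open chain. The whole change is `C[C:6]1=[C:4]=[C:1]([NH2:8])[N:5]=[CH:7]1>>C[C:6]#[C:4][C:1](=[N+:5]=[CH-:7])[NH2:8]`. One ring bond goes: C6-C7 breaks. With it, the drawing turns the double bond C6-C4 into a triple bond, C1-C4 drops to a single bond, and C1-N5 rises to a double bond. C7 ends as the terminal carbon on N5, drawn with a negative formal charge, while N5 carries the positive one.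

B: So nothing new forms; the ring simply opens. Then my questions are these. How long is C6-C7 at the points we can look at along the way? Where on the path does the transition state lie? How high is the barrier? And does the opening pass through any resting place?

A: Take the resting place now: the path runs in one stage.

B: Good. Before you quote any bond order, say what you mean by one.

A: Throughout, bond orders are Wiberg bond orders in the IAO basis. And for the energies, what follows is electronic energy at B3LYP-D3(BJ)/def2-SVP in the gas phase wherever nothing else is named, with each barrier counted from the minimum at the reactant end of the path.

B: Then walk. At the first stop I want to look at the gap between the methyl-bearing carbon and the carbon next to the ring nitrogen.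

A: In the calculation, 25% into the stretch of the path in which the bonds change, the electronic energy at B3LYP-D3(BJ)/def2-SVP in the gas phase stands at 15.9 kcal/mol above the minimum at the reactant end of the path; C6-C7 is 1.92 Å long (bond order 0.72).

B: The thing to watch next is where that bond order passes the midpoint of its own change.

A: On that, C6-C7 reaches half of its change at 46% of the stretch of the path in which the bonds change.

B: Now the top. Where does it stand?

A: According to the computed path, the transition state comes at 84% of that stretch. As a verdict on its character, judged by how far the bond changes have come, the transition state is late.

B: And the height?

A: The path's own summit corresponds to a barrier in electronic energy above the minimum at the reactant end of the path at B3LYP-D3(BJ)/def2-SVP in the gas phase that comes to 32.9 kcal/mol. A single-point energy on the same geometries yields a barrier in electronic energy above the minimum at the reactant end of the path at ωB97M-V/def2-TZVP//B3LYP-D3(BJ)/def2-SVP in the gas phase that comes to 38.9 kcal/mol.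

B: Two values, then, side by side; I will keep both. One stop remains. Past the summit, at the close of the stretch in which the bonds change, what is left between the two carbons, and where does the energy stand?

A: At that end of the stretch, 99% into the stretch of the path in which the bonds change, the electronic energy at B3LYP-D3(BJ)/def2-SVP in the gas phase stands at 31.5 kcal/mol above the minimum at the reactant end of the path; C6-C7 is 2.83 Å long (bond order 0.12).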